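`O=C1CC[N+:4](=[CH2:5])[N-:1]1.CO[CH:2]=[CH2:3]>>CO[C@H:2]1[N:1]2C(=O)CC[N:4]2[CH2:5][CH2:3]1`

`O=C1CC[N+:4](=[CH2:5])[N-:1]1.C[CH:2]=[CH2:3]>>C[C@@H:2]1[N:1]2C(=O)CC[N:4]2[CH2:5][CH2:3]1`

Read from left to right, both reactions drawn here are of one class: each is a 1,3-dipolar cycloaddition of an azomethine imine to an alkene.

One group is all that differs: the methoxy member carries a methoxy group on C2 of the alkene, and the methyl member carries a methyl group there. The azomethine imine is one molecule for both members, a five-membered ring of two nitrogens, two methylene carbons and a carbonyl carbon. N1 has a formal negative charge and is bonded to the carbonyl carbon. N4 is bonded to N1, has a formal positive charge, and holds C5, a methylene end outside the ring, by a double bond. In each alkene, C3 is the bare methylene end and C2 is the carbon with the group. Two bonds form, C5-C3 and N1-C2. No bond breaks outright: C5-N4 drops to a single bond, and C3-C2 drops to a single bond. The changed group stands directly on C2, an atom that gains a bond, and its own bonds stay as drawn. Each product is a neutral bicycle of two five-membered rings sharing a nitrogen-nitrogen bond, with the carbonyl group kept. In the new ring, C2 is bonded to N1 and C3, and C5 is bonded to C3 and N4.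

The numbers compared are electronic energies in the gas phase; no structure is optimised anew for either level: the geometries are those of B3LYP-D3(BJ)/def2-SVP; no lower barrier is named where the two lie within 1.0 kcal/mol; for either member a barrier is the height above the separated molecules. The members are compared by their endo transition states, and the exo ones are left out. The methoxy member comes to a barrier of 11.2 kcal/mol at B3LYP/def2-SVP, the methyl member to one of 13.0 kcal/mol; the gap is 1.8 kcal/mol, and the lower barrier is the methoxy member's. At B3LYP-D3(BJ)/def2-SVP the barrier is 3.7 kcal/mol for the methoxy member and 4.7 kcal/mol for the methyl member, a gap of 1.0 kcal/mol: too close to call. The barriers move by -7.5 kcal/mol for the methoxy member and by -8.3 kcal/mol for the methyl member between B3LYP/def2-SVP and B3LYP-D3(BJ)/def2-SVP; taken as the methyl member's barrier less the methoxy member's, the gap is +1.8 kcal/mol at B3LYP/def2-SVP and +1.0 kcal/mol at B3LYP-D3(BJ)/def2-SVP, a move of 0.8 kcal/mol. For the 94 pairs counted in this class, which 113 reactions make up, by size, the median move is 9.3 kcal/mol for a barrier and 0.8 kcal/mol for a gap, and eight gaps of ten move by 1.5 kcal/mol or less; of the 62 pairs with a called gap at B3LYP/def2-SVP the order is the same at B3LYP-D3(BJ)/def2-SVP for 52, the other way round for none and too close to call for 10; this pair is one of those counted. Where a further pair of the class comes in, the gap at B3LYP/def2-SVP carries over to B3LYP-D3(BJ)/def2-SVP as it is, within 1.5 kcal/mol in eight cases of ten; against a gap's 0.8 kcal/mol, a barrier's own median move is 9.3 kcal/mol: twice as much or more; what is counted is what the change of level does to a pair's gap, not the error of either level. Worked on this pair: a move of 0.8 kcal/mol, within the allowance of 1.5 kcal/mol; the methoxy member has the lower barrier at B3LYP/def2-SVP; at B3LYP-D3(BJ)/def2-SVP the two are too close to call.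

How often such an estimate holds was counted on some computed cases of the class; for further cases it may hold less often.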